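Look first at what is drawn. In `Fc1ccccc1[C:5]#[N+:2][S-:9]` the carbon C5 carries the ortho-fluorinated phenyl ring, N2 sits in the middle with a formal positive charge, and S9 stands at the far end with a formal negative charge. In `FC(F)[C:7]#[CH:6]` the alkyne has two different ends: C7 bears the difluoromethyl group, and C6 bears a hydrogen.

What can you say before any calculation? The two ends of the first molecule, C5 and S9, must each find a carbon of the triple bond, and that can happen in two ways. Here is the fork. On one path C5-C7 and S9-C6 form, and the substituted carbon ends up bonded to carbon: `Fc1ccccc1[C:5]#[N+:2][S-:9].FC(F)[C:7]#[CH:6]>>Fc1ccccc1-[c:5]1[n:2][s:9][cH:6][c:7]1C(F)F`. On the other path C5-C6 and S9-C7 form, and the substituted carbon ends up bonded to sulfur: `Fc1ccccc1[C:5]#[N+:2][S-:9].FC(F)[C:7]#[CH:6]>>Fc1ccccc1-[c:5]1[n:2][s:9][c:7](C(F)F)[cH:6]1`. The products are `Fc1ccccc1-c1nscc1C(F)F` and `Fc1ccccc1-c1cc(C(F)F)sn1`, and each holds a five-membered ring.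

Which of the two would you bet on from the structures? From the orbitals alone one would expect S9 to pair with C6. The forecaster judged that this bias would be weak. The forecaster reasoned that the new bond at C5 would be the shorter and more developed one in the transition structure. It thought that setting the difluoromethyl-bearing C7 against C5 would force two substituents into close contact, and that this would be costly. The forecaster argued that S9 would form its bond at a longer distance and would tolerate a neighbour. The forecaster expected that the path with the substituted carbon at sulfur would have the lower barrier.

What follows is electronic energy at ωB97M-V/def2-TZVP on geometries from B3LYP-D3(BJ)/def2-SVP in the gas phase wherever nothing else is named, with each barrier counted from the separated molecules. Now the barriers of the two paths. The blind forecast that the substituted carbon at sulfur path would have the lower barrier does not hold: the barrier in electronic energy above the separated molecules at ωB97M-V/def2-TZVP//B3LYP-D3(BJ)/def2-SVP in the gas phase on the substituted carbon at carbon path, 8.2 kcal/mol, and that on the substituted carbon at sulfur path, 8.3 kcal/mol, are about the same.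

Where do the reacting atoms stand at the two saddle points? The calculation has 2.41 Å for C5-C7 and 2.62 Å for S9-C6 at the transition state of the substituted carbon at carbon path, beside 2.30 Å for C5-C6 and 2.74 Å for S9-C7 at the transition state of the substituted carbon at sulfur path. Before you read progress off these distances, fix the terms. By bond order is meant the Wiberg bond order in the IAO basis, by charge the IAO charge, at B3LYP-D3(BJ)/def2-SVP. How do the two forming bonds compare within each path? S9-C6 and C5-C7 are about equally far along at the transition state of the substituted carbon at carbon path, and at the transition state of the substituted carbon at sulfur path, C5-C6 and S9-C7 are about equally far along. And where do the saddle points lie along the reaction as a whole? The transition state is early in both paths.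

You now have the barriers and the geometries in front of you. Put the two barriers next to each other: the barrier in electronic energy above the separated molecules at ωB97M-V/def2-TZVP//B3LYP-D3(BJ)/def2-SVP in the gas phase of the substituted carbon at sulfur path and that of the substituted carbon at carbon path lie 0.1 kcal/mol apart, which counts as about the same. The substituted carbon at carbon path and the substituted carbon at sulfur path lie too close to name a winner.

What can you read from the charges? Start with the two ends of the first molecule. The two paths are about the same in the charge on C5 and the charge on S9, all at the transition state. Look next at the alkyne carbons, where the two paths swap partners. One path shows -0.13 e on C7 at the transition state of the substituted carbon at carbon path and -0.17 e on C6. The other path shows -0.21 e on C6 at the transition state of the substituted carbon at sulfur path and -0.07 e on C7.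

Now go on to the two products you drew at the start. The reaction energy in electronic energy between the separate, relaxed molecules of the two sides at ωB97M-V/def2-TZVP//B3LYP-D3(BJ)/def2-SVP in the gas phase on the substituted carbon at carbon path, -91.6 kcal/mol, and that on the substituted carbon at sulfur path, -90.6 kcal/mol, are about the same.

Two more numbers remain for you to set beside the barriers you have already seen. The calculation also has a barrier on the substituted carbon at carbon path of 3.9 kcal/mol in electronic energy above the separated molecules at B3LYP-D3(BJ)/def2-SVP in the gas phase. Next to it stands a barrier on the substituted carbon at sulfur path of 4.9 kcal/mol in electronic energy above the separated molecules at B3LYP-D3(BJ)/def2-SVP in the gas phase.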